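`Clc1c([cH:12][c:11]2c([nH][cH:5][c:7]2-[c:2]2[cH:1][nH][c:4]([c:9]2-[c:10]2[c:6]3c([nH][cH:13]2)ccc(Cl)c3)C(OC)=O)c1)Cl`

Start with the part that moves: put your finger on C7-C2, the bond from the dichloroindole to the central pyrrole in this molecule:

`Clc1c([cH:12][c:11]2c([nH][cH:5][c:7]2-[c:2]2[cH:1][nH][c:4]([c:9]2-[c:10]2[c:6]3c([nH][cH:13]2)ccc(Cl)c3)C(OC)=O)c1)Cl`

That pyrrole also carries an ester on C4 and a second indole on C9, joined through C9-C10. OrbMol v2 (a neural network potential) yielded both geometries and energies. What happens at your bond? What happens here is the passage of two joined aromatic rings through one plane. Which neighbours flank it? Around C7-C2, C9 bears an aryl ring, C1 bears a hydrogen, C11 belongs to a fused ring and C5 bears a hydrogen. Who meets whom? At the top C11 faces C1 and C5 faces C9. Only this passage was computed, not the one that brings C11 past C9.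

The forecaster, shown only the drawing and the motion, reasoned that both rings on the bond were pentagons, so their outer bonds splayed apart and the contacts beside the bond would be milder than between hexagons. It judged that conjugation across the bond favoured flatness and would repay part of the cost. It took this flat form to be the easier of the two, with H12 meeting H1 in a real but modest clash on one side. It placed the main cost on the other side, where H5 on C5 pressed against the face of the steeply twisted neighbouring indole, near C10 and its flanking atoms C6 and C13. It supposed that this indole could gear, turning further towards perpendicular as the moving ring flattened, while the ester beside it limited any tilt the other way. It set aside the chlorines as remote and the ring nitrogen hydrogens as poorly placed for any strong internal bond. It settled on a twisted minimum, a compromise between conjugation and the crowded aryl contact, and on a barrier paid after the neighbouring ring and the bond angles had relaxed.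

Now for the calculation. The potential was trained to match ωB97M-V with def2-TZVPD. What does the shape do along the path? The angle between the two ring planes goes from about 50° at the outset to 6° at the top and to about 40° at the finish. For the twist at the start the guess, 50°, equals what was computed. The torsion angle C11-C7-C2-C9 is 173° at the top. What do the contacts read? Where C11 passes C1, H12···H1 closes to 1.98 Å at the top. Where C5 passes C9, the nearest approach is H5···C6 at 2.49 Å. What of the bond itself and its angle? C7-C2 reads 1.47 Å at the top, against 1.46 Å at the outset and 1.46 Å at the finish. The angle C5-C7-C2 goes from 127° at the outset to 127° at the top and to 128° at the finish. And the indole on C9? A turn about C9-C10 comes with the motion.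

Barriers count from the first minimum, as gas-phase electronic energy. You are looking at a barrier of 3.5 kcal/mol. The path began from a single starting conformer. The step ends 2.5 kcal/mol above its start, which leaves 1.0 kcal/mol for the reverse step. How did the forecast fare? On the barrier the forecaster offered 6.0 kcal/mol, which is 2.5 kcal/mol too high.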